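`Fc1cccc([C:4]#[N+:8][O-:2])c1.CO[C:1]#[C:9]C>>CO[c:1]1[o:2][n:8][c:4](-c2cccc(F)c2)[c:9]1C`

`Fc1cccc([C:4]#[N+:8][O-:2])c1.C[C:9]#[C:1]Br>>C[c:9]1[c:4](-c2cccc(F)c2)[n:8][o:2][c:1]1Br`

The two reactions drawn here belong to one class: read from left to right, each is a 1,3-dipolar cycloaddition of a nitrile oxide to an alkyne.

Both the methoxy member and the bromo member start from the same nitrile oxide: a benzene ring with a fluorine on it and, meta to that fluorine, the short chain C4, N8, O2. C4 is the carbon tied to the ring, N8 carries the formal plus charge and O2 the formal minus charge. C4-N8 is drawn as a triple bond. The other partner in each reaction is an alkyne with the triple bond C9-C1, and C9 carries a methyl group in both. Two bonds form, the same two in both reactions: C4-C9 and O2-C1. Nothing is drawn as breaking, and C4-N8 and C9-C1 both end up as bonds of the new ring. One group is changed, and it stands directly on C1, a reacting atom, the alkyne carbon that bonds to O2: the methoxy member has a methoxy group there, joined through its oxygen, and the bromo member has a bromine. Each product is an isoxazole, a five-membered ring that runs O2, N8, C4, C9, C1. The fluorophenyl ring stays on C4, and C9 and C1 keep their groups.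

At 1.0 kcal/mol or less a gap counts as too close to call; the energies in both media rest on the geometries optimised in the gas phase; either member's barrier starts from the separated molecules; electronic energy and the level B3LYP-D3(BJ)/def2-SVP apply to every barrier here.

In the gas phase one finds a barrier of 10.9 kcal/mol for the methoxy member and of 14.5 kcal/mol for the bromo member; between the two lies a gap of 3.6 kcal/mol, the methoxy member being the lower.

In a conductor-like polarizable continuum model of acetonitrile, the methoxy member has a barrier of 12.8 kcal/mol and the bromo member one of 15.4 kcal/mol; the gap is 2.6 kcal/mol, and the lower barrier is the methoxy member's.

The barriers move by +1.9 kcal/mol for the methoxy member and by +0.9 kcal/mol for the bromo member between the gas phase and the conductor-like model of acetonitrile: the gap (the bromo member's barrier less the methoxy member's) goes from +3.6 kcal/mol to +2.6 kcal/mol and so moves by 1.0 kcal/mol.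

Across 182 counted pairs of 139 reactions in this class, barriers move by 2.0 kcal/mol in the median, gaps by 0.3 kcal/mol, each taken without its sign; in eight of ten pairs the gap moves by 0.9 kcal/mol at most; counted over the 99 pairs whose gap is called in the gas phase: the same order in the conductor-like model of acetonitrile in 86, the other order in none, too close to call in 13; this pair is one of those counted.

If a further pair of this class is in question, what the gap is in the gas phase serves as the estimate in the conductor-like model of acetonitrile, and eight of ten stay within 0.9 kcal/mol of that; a single barrier is another matter: its median move, 2.0 kcal/mol, is at least twice the gap's, 0.3 kcal/mol; the 0.9 kcal/mol comes from the spread of the gaps' moves and says nothing of the error of the continuum model.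

This pair's own move of the gap, 1.0 kcal/mol, lies beyond the 0.9 kcal/mol that covers eight cases of ten; the order of the two holds, with the methoxy member the lower in the gas phase as in the conductor-like model of acetonitrile.

How often such an estimate holds was counted on some computed cases of the class; for further cases it may hold less often.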